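`Fc1cccc([N:7]=[N+:2]=[N-:9])c1.O=C(C(F)(F)F)[CH:8]=[CH2:1]`

Five atoms make up the ring at the saddle point of this step, namely N7, N2, N9, C1 and C8, and the reaction as drawn is `Fc1cccc([N:7]=[N+:2]=[N-:9])c1.O=C(C(F)(F)F)[CH:8]=[CH2:1]>>O=C(C(F)(F)F)[C@H:8]1[N:7](c2cccc(F)c2)[N:2]=[N:9][CH2:1]1`. On the left stands the azide `[N-:9]=[N+:2]=[N:7]c1cccc(F)c1` with its chain of three nitrogens: N7 carries the fluorinated benzene ring, N2 is the middle atom and N9 is the free end. Its partner is the vinyl ketone `[CH2:1]=[CH:8]C(=O)C(F)(F)F`, where C8 carries the carbonyl group with its trifluoromethyl group and C1 is the methylene end of the double bond. Two bonds form, N7-C8 and N9-C1. C8-C1 drops to a single bond, and so does N7-N2. As drawn, from left to right, this step is a 1,3-dipolar cycloaddition of an azide to an alkene.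

A barrier in a paper always comes with a level attached, so I want to see what this one does from level to level. The saddle point and the minima on both sides were optimised at B3LYP-D3(BJ)/def2-SVP, and every other level is a single point on those geometries. How far does the barrier shift with each level, and in which direction? How high is it at each one? What happens to the reaction energy?

What follows is electronic energy at B3LYP-D3(BJ)/def2-SVP in the gas phase, with each barrier counted from the separated molecules, wherever nothing else is named. Three of the other levels share one basis set, and I read those to begin with. From B3LYP-D3(BJ)/def2-SVP to B3LYP/6-31G(d)//B3LYP-D3(BJ)/def2-SVP the barrier, counted from the separated molecules, rises by 7.3 kcal/mol; both barriers are in electronic energy in the gas phase. Staying on that basis set, from B3LYP-D3(BJ)/def2-SVP to B3LYP-D3(BJ)/6-31G(d)//B3LYP-D3(BJ)/def2-SVP the barrier, counted from the separated molecules, falls by 2.0 kcal/mol; both barriers are in electronic energy in the gas phase. The third level on it gives this: from B3LYP-D3(BJ)/def2-SVP to M06-2X/6-31G(d)//B3LYP-D3(BJ)/def2-SVP the barrier, counted from the separated molecules, rises by 3.3 kcal/mol; both barriers are in electronic energy in the gas phase. The remaining two levels share a different basis set. For the one, from B3LYP-D3(BJ)/def2-SVP to PBE0-D3(BJ)/def2-TZVP//B3LYP-D3(BJ)/def2-SVP the barrier, counted from the separated molecules, rises by 3.8 kcal/mol; both barriers are in electronic energy in the gas phase. For the other, from B3LYP-D3(BJ)/def2-SVP to ωB97M-V/def2-TZVP//B3LYP-D3(BJ)/def2-SVP the barrier, counted from the separated molecules, rises by 7.3 kcal/mol; both barriers are in electronic energy in the gas phase.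

Now the barriers themselves, in that order. With the saddle point and the minima on both sides kept as optimised at B3LYP-D3(BJ)/def2-SVP, the barrier in electronic energy above the separated molecules in the gas phase comes to 9.6 kcal/mol at B3LYP-D3(BJ)/def2-SVP, 16.9 kcal/mol at B3LYP/6-31G(d), 7.6 kcal/mol at B3LYP-D3(BJ)/6-31G(d), 12.9 kcal/mol at M06-2X/6-31G(d), 13.4 kcal/mol at PBE0-D3(BJ)/def2-TZVP and 16.9 kcal/mol at ωB97M-V/def2-TZVP.

The other end of the path is the ring product `O=C([C@@H]1CN=NN1c1cccc(F)c1)C(F)(F)F`, set against the two starting molecules. The level of the geometry has a -24.7 kcal/mol reaction energy at B3LYP-D3(BJ)/def2-SVP in the gas phase, in electronic energy, between the separate, relaxed molecules of the two sides. Next in the same order stands a -18.5 kcal/mol reaction energy at B3LYP/6-31G(d)//B3LYP-D3(BJ)/def2-SVP in the gas phase, in electronic energy, between the separate, relaxed molecules of the two sides, and beside it a -26.3 kcal/mol reaction energy at B3LYP-D3(BJ)/6-31G(d)//B3LYP-D3(BJ)/def2-SVP in the gas phase, in electronic energy, between the separate, relaxed molecules of the two sides. The third level on that basis set brings a -31.2 kcal/mol reaction energy at M06-2X/6-31G(d)//B3LYP-D3(BJ)/def2-SVP in the gas phase, in electronic energy, between the separate, relaxed molecules of the two sides. The remaining pair shows a -26.7 kcal/mol reaction energy at PBE0-D3(BJ)/def2-TZVP//B3LYP-D3(BJ)/def2-SVP in the gas phase, in electronic energy, between the separate, relaxed molecules of the two sides and a -26.8 kcal/mol reaction energy at ωB97M-V/def2-TZVP//B3LYP-D3(BJ)/def2-SVP in the gas phase, in electronic energy, between the separate, relaxed molecules of the two sides.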